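`c1ccc(/[CH:1]=[CH:9]\[CH2:8][O:3][C:5]#[N:6])cc1`

A phenyl ring sits on C1 and a cyanate group on the methylene carbon C8 in the reaction as drawn, `c1ccc(/[CH:1]=[CH:9]\[CH2:8][O:3][C:5]#[N:6])cc1>>c1ccc([C@H:1]([N:6]=[C:5]=[O:3])[CH:9]=[CH2:8])cc1`. The step drawn here, read from left to right, is a [3,3]-sigmatropic rearrangement of an allylic cyanate or thiocyanate to an isocyanate or isothiocyanate.

What is the reactant built from? Its backbone is a chain of three carbons: C1, C9 and C8. C1 and C9 share a double bond and each carries one hydrogen. The phenyl ring and C8 are drawn cis across that double bond. C8 carries two hydrogens and is joined to O3. O3 links it to C5, and C5 is joined to N6 by a triple bond. N6 is the end of the chain and bears no further group.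

Which bonds are made and lost? One bond forms and one breaks: N6-C1 forms, and O3-C8 breaks. Four further bonds change their order. C5-O3 rises to a double bond, and so does C8-C9. C9-C1 drops to a single bond. N6-C5 is a triple bond in the reactant and a double bond in the product. The bonds of the phenyl ring are the same on both sides.

How are the reacting atoms linked at the saddle point? There C1, C9, C8, O3, C5 and N6 form a ring of six atoms.

What is new in the product, `[CH2:8]=[CH:9][C@@H:1]([N:6]=[C:5]=[O:3])c1ccccc1`? C1 now bears the isocyanate group through N6, alongside its hydrogen, the phenyl ring and C9, and it is a stereocentre drawn with one configuration. C8 is the methylene end of a new terminal double bond.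

Both barriers are electronic energies in the gas phase, counted from the reactant at its lowest located minimum, on geometries from B3LYP-D3(BJ)/def2-SVP. Between B3LYP-D3(BJ)/def2-SVP and B3LYP-D3(BJ)/def2-TZVP this step's barrier moves by -2.3 kcal/mol: from 14.5 kcal/mol to 12.2 kcal/mol. For that change the class's median is -2.1 kcal/mol over 165 steps computed alike; eight of ten lie between -2.6 kcal/mol and -0.8 kcal/mol; this step lies inside that span. The barrier at B3LYP-D3(BJ)/def2-SVP with the class's median added came within 1.3 kcal/mol of the barrier at B3LYP-D3(BJ)/def2-TZVP in eight of ten or more of these steps: allow for as much on a next step of the class. Tried on this step: 12.4 kcal/mol expected, 12.2 kcal/mol found at B3LYP-D3(BJ)/def2-TZVP: off by 0.2 kcal/mol, inside the allowance.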